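`C[n:5]1[cH:2][n:8]c[cH:6]1`

Question: what does exchanging the methyl group on N5 for an ethyl group do to the barrier of this hydrogen shift, and what do the two transition states look like?

Begin with the structures as drawn. The methyl member starts from `C[n:5]1[cH:6]c[n:8][cH:2]1`, the ethyl member from `CC[n:5]1[cH:6]c[n:8][cH:2]1`. In each, a five-membered ring holds two nitrogen atoms, N5 and N8, with C2 between them. N5 carries the alkyl group and is also joined to C6, which bears H6. The labelled reaction of the methyl member is `C[n:5]1[cH:2][n:8]c[cH:6]1>>C[NH+:5]1[CH:2]=[N:8]C=[C-:6]1`. The C6-H6 bond breaks and the N5-H6 bond forms, so H6 moves to the neighbouring atom. The product is drawn with a positive formal charge on N5 and a negative one on C6. The reacting atoms N5, C6 and H6 form a ring of three atoms at the transition state. The group that varies sits directly on N5, an atom that receives a new bond, and one atom away from C6.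

What would one expect from this alone? The forecaster reasoned that an ethyl group should donate slightly better toward the positive charge growing on N5, which would ease the climb. It also thought that the greater size of the ethyl group near the arriving hydrogen might work the other way. Both influences were expected to be weak and to oppose each other. The forecaster concluded that the two barriers should be the same.

Now the energies are needed, and what follows is electronic energy at ωB97M-V/def2-TZVP on geometries from B3LYP-D3(BJ)/def2-SVP in the gas phase wherever nothing else is named, with each barrier counted from the minimum at the reactant end of the path. For the effect of the change, the calculation gives that the barrier in electronic energy above the minimum at the reactant end of the path at ωB97M-V/def2-TZVP//B3LYP-D3(BJ)/def2-SVP in the gas phase of the ethyl member and that of the methyl member lie 0.8 kcal/mol apart, which counts as about the same. On the two barriers: the blind forecast that the two barriers would come out about the same holds: the barrier in electronic energy above the minimum at the reactant end of the path at ωB97M-V/def2-TZVP//B3LYP-D3(BJ)/def2-SVP in the gas phase for the methyl member, 91.2 kcal/mol, and that for the ethyl member, 90.4 kcal/mol, are about the same.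

Next, the transition states, bond by bond; here bond orders are Wiberg bond orders in the IAO basis, at B3LYP-D3(BJ)/def2-SVP. N5 carries the varied group. N5-H6 is the bond to ask about at the outset, and C6-H6 is its counterpart. In the calculation, C6-H6 and N5-H6 are about equally far along at the transition state of the methyl member, and C6-H6 and N5-H6 are about equally far along at the transition state of the ethyl member. Setting the members side by side, the calculation finds that the two members are about the same in the mean share of their change in bond order that the two forming and breaking bonds have made, the share of its change in bond order that N5-H6 has made, the share of its change in bond order that C6-H6 has made and the synchronicity, all at the transition state. As for the place on the path, the transition state is late in both members. There remains the question of where the step ends, and the calculation gives that the reaction energy in electronic energy between the minima at the two ends of the path at ωB97M-V/def2-TZVP//B3LYP-D3(BJ)/def2-SVP in the gas phase for the methyl member, 80.0 kcal/mol, and that for the ethyl member, 79.3 kcal/mol, are about the same. With the energy taken from the method of the geometries themselves, the calculation gives a barrier for the methyl member of 94.8 kcal/mol in electronic energy above the minimum at the reactant end of the path at B3LYP-D3(BJ)/def2-SVP in the gas phase. Its counterpart is a barrier for the ethyl member of 94.0 kcal/mol in electronic energy above the minimum at the reactant end of the path at B3LYP-D3(BJ)/def2-SVP in the gas phase.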